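Student: How high is the barrier of this step, and is there only one number for it?

Tutor: Take the drawing, `n1nc(c2n([c:7]1[O-:6])cc(Br)n2)-c1ccccc1.C[CH2:1][Br:2]>>n1c(c2nc(Br)cn2[c:7](n1)[O:6][CH2:1]C)-c1ccccc1.[Br-:2]`, and read which groups sit on the reacting atoms. On the left, O6 bears the negative charge and is bonded to C7, a ring carbon with two ring nitrogens as neighbours. In the bromoethane, C1 carries a methyl group and Br2. A phenyl group and a bromine sit on other atoms of the fused rings. Comparing the two sides, O6-C1 forms and C1-Br2 breaks.

In kind, the step is a substitution of halide by an aryloxide.

Three things are open. How high is the saddle point between these two sides? Does that height change with the kind of energy? Does it change with the place where the count begins?

We need a convention for the first number: values are gas-phase electronic energy, counted from the separated molecules, except where stated. A neural network potential named OrbMol v2 provided the geometries and energies. The computation shows a barrier that comes to 11.7 kcal/mol above the separated molecules, in electronic energy. The path was followed from a single initial conformer.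

Now go from the bare electronic energy to the kind that carries thermal terms. Here each vibration is treated as something between a plain oscillator and a free rotor, and the softer the vibration, the closer to the rotor. Computed this way, the step has a barrier that comes to 24.3 kcal/mol above the isolated molecules, in free energy (298 K and 1 atm, Grimme's treatment of low modes). Set beside the first number, on the scale of free energy, the barrier from the separated molecules stands 12.6 kcal/mol above its value in electronic energy.

Student: And if I count with the two partners sitting together as a pair?

Tutor: Then the electronic energy gives a barrier that comes to 22.2 kcal/mol above the complex of both partners, in electronic energy. Between the two counts, from the complex of both partners the electronic barrier is 10.5 kcal/mol higher than from the isolated molecules. Free energy on that count gives a barrier that comes to 23.1 kcal/mol above the complex of both partners, in free energy. The potential approximates ωB97M-V/def2-TZVPD.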